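`C[C@@H:2]1[C:4](=O)[O:7][CH2:5][CH:1]=[C:6]1c1ccccc1`

Substituents before anything else. C2 carries a methyl group and one hydrogen and is a stereocentre as drawn. Its neighbour C6 carries the phenyl group and is double-bonded to C1. C2 is also bonded to C4, the carbonyl carbon of the ester group, whose other oxygen, O7, is in the ring. O7 is bonded to C5, a methylene, and C5 is bonded to C1, which has one hydrogen. That closes a ring of six atoms: C2, C4, O7, C5, C1, C6. So this is a lactone with one carbon-carbon double bond in the ring, the phenyl group on that double bond and the methyl group one atom away from it.

The whole change as drawn is `C[C@@H:2]1[C:4](=O)[O:7][CH2:5][CH:1]=[C:6]1c1ccccc1>>C/[CH:2]=[C:6](\c1ccccc1)[CH:1]=[CH2:5].O=[C:4]=[O:7]`.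

Now across the arrow. The left side is one ring; the right side is an open chain of four carbons plus carbon dioxide. C4 and O7 leave with the carbonyl oxygen as that carbon dioxide. For this, C2-C4 breaks and C5-O7 breaks. O7-C4 rises to a double bond, which gives the second carbon-oxygen double bond of the carbon dioxide. The four remaining carbons run C2, C6, C1, C5 along the chain. C2-C6 rises to a double bond, C1-C5 rises to a double bond, and C6-C1 drops to a single bond. That makes a diene with the phenyl group on C6 and the methyl group on C2, and C5 ends as a terminal methylene. C2 is a stereocentre in the lactone and is no stereocentre in the diene. Two bonds break, and all six ring bonds change in the same step.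

How high is the saddle point of this step?

Each number in a solvent rests on single points at the gas-phase geometries, in electronic energy at B3LYP-D3(BJ)/def2-SVP, and is set against the gas phase; the barrier is counted from the minimum at the reactant end of the path; up to 0.5 kcal/mol counts as about the same. The calculation finds a barrier of 35.3 kcal/mol in the gas phase for this step. With the conductor-like model, acetonitrile lowers the barrier by 1.9 kcal/mol; toluene lowers it by 0.9 kcal/mol. With SMD, acetonitrile lowers the barrier by 1.1 kcal/mol; toluene lowers it by 0.3 kcal/mol: the second counts as about the same as in the gas phase. The two continuum models part most for acetonitrile: SMD gives a barrier 0.8 kcal/mol higher than the conductor-like model. By charge is meant the IAO charge. The labelled atoms are the six ring atoms as drawn, C1, C2, C4, C5, C6 and O7; at them C2-C4 and C5-O7 break, C2-C6, C1-C5 and O7-C4 rise to double bonds, and C6-C1 drops to a single bond. Signs aside, the labelled atoms bear 0.27 e more charge at the transition state than at the reactant end of the path. In every 100 steps computed alike whose labelled atoms bear over 0.10 e more charge, signs aside, at the transition state, acetonitrile in the conductor-like model lowers the barrier in 71, raises it in 9 and leaves it about the same in 20: this step belongs to the 71 with the lower barrier; in SMD acetonitrile lowers this step's barrier.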